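`c1ccc([C@H:1]([CH:5]=[CH2:2])[O:7][C:3]#[N:6])cc1`

Let us draw the ring in which the bonds change: C1, C5, C2, N6, C3 and O7, and at the saddle point these reacting atoms form a ring of six atoms. We start from `c1ccc([C@H:1]([CH:5]=[CH2:2])[O:7][C:3]#[N:6])cc1`. C1 carries the phenyl group, the vinyl group and the oxygen of the cyanate group. O7 is joined to C3, and C3 is joined to N6 by a triple bond as drawn. At the other side of the vinyl group stands the methylene end, C2.

Now we walk round the ring. N6-C2 forms. O7-C1 breaks. C1-C5 rises to a double bond, and C5-C2 drops to a single bond. C3-O7 rises to a double bond, while N6-C3, drawn triple at the start, is drawn double at the end. What we arrive at is `c1ccc(/[CH:1]=[CH:5]/[CH2:2][N:6]=[C:3]=[O:7])cc1`, where the nitrogen sits on the methylene carbon and the new alkene is joined to the phenyl ring. One bond forms, one bond breaks, and the four others in the ring change their order, all in the same step.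

The saddle point and the minima on both sides of it were optimised at B3LYP-D3(BJ)/def2-SVP in the gas phase; every other level we bring in is a single point on those geometries. Before any energy goes on the board we fix our convention: unless something else is named, an energy here is an electronic energy at B3LYP-D3(BJ)/def2-SVP in the gas phase, and a barrier is counted from the reactant at its lowest located minimum.

What we want to know is this: how high is the barrier, and how does its value depend on the level we name with it? We begin with the shifts and take the levels by name, one after another.

We stay near the geometry's own level to begin: set against B3LYP-D3(BJ)/def2-SVP, B3LYP/6-31G(d)//B3LYP-D3(BJ)/def2-SVP moves the barrier, counted from the reactant at its lowest located minimum, by 0.2 kcal/mol, which counts as about the same, both in electronic energy in the gas phase. Next we turn to the two levels of the following family. With the same basis set as the geometry's level, set against B3LYP-D3(BJ)/def2-SVP, PBE0-D3(BJ)/def2-SVP//B3LYP-D3(BJ)/def2-SVP raises the barrier, counted from the reactant at its lowest located minimum, by 3.6 kcal/mol, both in electronic energy in the gas phase. With the other basis set, set against B3LYP-D3(BJ)/def2-SVP, PBE0-D3(BJ)/def2-TZVP//B3LYP-D3(BJ)/def2-SVP raises the barrier, counted from the reactant at its lowest located minimum, by 1.4 kcal/mol, both in electronic energy in the gas phase. Then we write down the fourth level: set against B3LYP-D3(BJ)/def2-SVP, M06-2X/6-311+G(d,p)//B3LYP-D3(BJ)/def2-SVP raises the barrier, counted from the reactant at its lowest located minimum, by 7.2 kcal/mol, both in electronic energy in the gas phase. And for the fifth, set against B3LYP-D3(BJ)/def2-SVP, ωB97X-D/def2-SVP//B3LYP-D3(BJ)/def2-SVP raises the barrier, counted from the reactant at its lowest located minimum, by 7.1 kcal/mol, both in electronic energy in the gas phase.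

With the shifts on the board, we can write the barriers themselves beside them, each with its level attached. For this one saddle point, on the geometries optimised at B3LYP-D3(BJ)/def2-SVP, the saddle point's and those of the minima on both sides, the barrier in electronic energy above the reactant at its lowest located minimum in the gas phase comes to 9.2 kcal/mol at B3LYP-D3(BJ)/def2-SVP, 9.4 kcal/mol at B3LYP/6-31G(d), 16.4 kcal/mol at M06-2X/6-311+G(d,p), 12.8 kcal/mol at PBE0-D3(BJ)/def2-SVP, 10.6 kcal/mol at PBE0-D3(BJ)/def2-TZVP and 16.2 kcal/mol at ωB97X-D/def2-SVP.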